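The step is drawn as `[CH2:9]=[CH:5]CN(c1[c:7]cco1)C(c1sc2c(nc(-c3cccs3)cc2C(F)(F)F)n1)=O>>C(=O)(N1C[C@H:5]([c:7]2ccoc21)[CH2:9])c1nc2c(c(cc(-c3cccs3)n2)C(F)(F)F)s1`. On the left, C7 is the carbon of the furan ring that carries the unpaired electron, and the ring carbon next to it bears the amide nitrogen. That same nitrogen carries the allyl group, whose methylene joins it to C5, and C5 is double-bonded to the terminal C9. The carbonyl carbon of the amide bears a fused bicyclic ring system with a thienyl and a trifluoromethyl group on it, and neither group is bonded to a reacting atom.

The reaction is a five-membered ring closure by an aryl radical on an allyl group.

One bond forms: C5-C7 closes the ring. C9-C5 becomes a single bond, and on the right C9 is a methylene group outside the new ring, carrying the unpaired electron. No bond breaks in the structures as drawn. Two questions about geometry are open. How close are C5 and C7 at the saddle point? And how far has the alkene bond stretched there, measured against its length on either side?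

In the calculation, the transition state has C5-C7 measuring 2.23 Å in the transition state, and the new bond appears as C5-C7 measuring 1.51 Å at the product end. The alkene bond gives a C9-C5 length of 1.32 Å in the path's first minimum, C9-C5 measuring 1.35 Å at the transition state and C9-C5 measuring 1.48 Å at the path's end.

How high is the barrier, and where does the step finish in energy? Energies are gas-phase electronic energy, measured from the starting minimum. The source of both energies and geometries is OrbMol v2 (a neural network potential). The computation returns a 7.8 kcal/mol barrier for this ring closure. The same closure has a reaction energy that comes to -27.5 kcal/mol between the two end minima. One initial conformer stands behind the barrier. The potential approximates ωB97M-V with def2-TZVPD.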